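What does a forecaster make of `[H]/N=[C:1](\[C:8](C)=[N:7]/C)[CH:4](C)[NH2:6]` when it is set beside `[H]/[N:6]=[CH:4]/C` and `C[NH:7][C:8](C)=[C:1]=N`? The forecaster pictured a hydrogen handed over inside a ring of six reacting atoms while a carbon-carbon bond gives way. The forecaster reasoned that a hydrogen going from one nitrogen to another should be an easy transfer. It thought that this would keep the cyclic arrangement well organised. The forecaster argued that giving up a carbon-carbon single bond and trading a conjugated system for a cumulated one should cost more than the new imine pays back. The forecaster judged that the amino group on the cumulene would help the product side, but it thought that this help would not make up the cost. The forecaster concluded that an energy-consuming step should have a product-like, late transition state. It expected C4-C1 to be strongly stretched there and N6-H6 to be clearly lengthened. The forecaster inferred that the barrier would be high.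

What can be read off the drawings alone? In the reactant H6 sits on N6, and N6 is bonded to C4, which is bonded to C1. C1 is bonded to C8, and C8 carries a double bond to N7. Between reactant and products N7-H6 forms, N6-H6 breaks and C4-C1 breaks. The ring of six atoms is made of N6, C4, C1, C8, N7 and H6. The product side consists of two molecules.

Where do the three atoms pairs stand at the saddle point? The geometry shows N7-H6 at 1.37 Å and N6-H6 at 1.23 Å and C4-C1 at 2.34 Å at the transition state. On the two bonds to hydrogen: N7-H6 at the transition state, 1.37 Å, is longer than N6-H6, 1.23 Å.

Distances alone do not tell how much bonding is left, and a measure has to be named: the charges are IAO charges and the bond orders are of Wiberg's kind, in the IAO basis, at B3LYP-D3(BJ)/def2-SVP on the data set's geometries. The calculation gives a bond order of 0.27 for C4-C1 at the transition state, beside a bond order of 0.53 for N6-H6 and a bond order of 0.37 for N7-H6. How far has each bond changed? On the carbon-carbon bond: C4-C1 has made 71% of its change in bond order. On the two bonds to H6: N6-H6 has made 43% of its change in bond order, and N7-H6 has made 41% of its change in bond order. As an average, the three forming and breaking bonds have made 52% of their change in bond order on average. What of the three bonds of the ring that are neither made nor lost? The calculation gives a bond order of 1.48 for C4-N6, a bond order of 1.41 for C1-C8 and a bond order of 1.32 for C8-N7.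

Next comes the question of height, and it needs a convention: unless something else is named, an energy here is an electronic energy at B3LYP-D3/TZVP in the gas phase, and a barrier is counted from the reactant as the data set optimised it on its own. The RGD1 data set gives the energies, at B3LYP-D3/TZVP; ours, on the set's geometries, are the bond orders and charges, at B3LYP-D3(BJ)/def2-SVP; the set assigned the saddle point to this reaction with a trained classifier, and it reports no path followed from it at a DFT level. How high is the saddle point? The calculation gives a barrier of 53.1 kcal/mol in electronic energy at B3LYP-D3/TZVP in the gas phase (above the reactant as the data set optimised it on its own). Where do the two products lie? The calculation gives a 33.8 kcal/mol reaction energy in electronic energy at B3LYP-D3/TZVP in the gas phase (between the molecules of the two sides, each as the data set optimised it on its own). What is left for the way back? The calculation gives a reverse barrier in electronic energy at B3LYP-D3/TZVP in the gas phase (above the separate products, each as the data set optimised it on its own) that comes to 19.3 kcal/mol.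

Now the verdicts, item by item. On the height: the blind forecast of 45.0 kcal/mol for the barrier in electronic energy at B3LYP-D3/TZVP in the gas phase (above the reactant as the data set optimised it on its own) was 8.1 kcal/mol too low. On the bond from N6 to the hydrogen: the blind forecast of 1.35 Å for N6-H6 at the transition state was 0.12 Å too long, which counts as a hit. On the carbon-carbon bond: the forecast of 2.15 Å for C4-C1 was 0.19 Å too short. On the look of the saddle point: the blind forecast that the transition state would be late does not hold: the transition state is central.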